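`[CH:5]#[N+:1][NH-:8].C/[CH:9]=[CH:6]/OC(F)(F)F`

Let us draw on the board the ring of five atoms in which the bonds change and walk round it: C5, N1, N8, C9, C6, and back to C5. Three of these atoms come from one partner and two from the other. Here is the whole reaction: `[CH:5]#[N+:1][NH-:8].C/[CH:9]=[CH:6]/OC(F)(F)F>>C[C@@H:9]1[NH:8][N:1]=[CH:5][C@H:6]1OC(F)(F)F`. The step drawn here, read from left to right, is a 1,3-dipolar cycloaddition of a nitrile imine to an alkene.

We read the left partner atom by atom. C5 carries one hydrogen and is drawn with a triple bond to N1. N1 bears the formal positive charge. N8 hangs on N1, with one hydrogen and the formal negative charge. So the chain C5, N1, N8 offers two ends, C5 and N8.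

In the right partner, a double bond joins C9 to C6. C9 carries a methyl group and C6 carries the trifluoromethoxy group, and both groups stay on those atoms across the arrow.

Now we read the right side of the arrow. Two bonds form: C5-C6 forms, and N8-C9 forms. C6-C9 drops to a single bond, and C5-N1 is drawn double on this side. The five-membered ring of the drawn product holds two stereocentres, C6 and C9, and N8 keeps its hydrogen.

With the drawing understood, we go along the path from the reactant end. For the energies, the level is B3LYP-D3(BJ)/def2-SVP in the gas phase, the energies are given in electronic energy and a barrier is counted from the complex of the two partners, unless something else is named. For the bonds, by bond order is meant the Wiberg bond order in the IAO basis.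

Where does the transition state lie? 34% of the stretch of the path in which the bonds change lies before the transition state.

How high does it stand? The calculation gives a 12.7 kcal/mol barrier above the complex of the two partners, in electronic energy at B3LYP-D3(BJ)/def2-SVP in the gas phase. Beside it stands a 14.2 kcal/mol barrier above the complex of the two partners, in electronic energy at ωB97M-V/def2-TZVP//B3LYP-D3(BJ)/def2-SVP in the gas phase.

How far have the two forming bonds come at the transition state? Early or late is judged here by the bond orders: on average the two forming bonds have come 27% of their way at the transition state (early under 40%, late over 60%), which makes it early; the place on the way, in per cent of the stretch, is a second measure. Along the path the bonds change in one stage.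

We now look at C5-C6 and N8-C9 beyond the transition state. 48% of the way along the stretch of the path in which the bonds change, the electronic energy at B3LYP-D3(BJ)/def2-SVP in the gas phase lies 9.3 kcal/mol above the complex of the two partners; C5-C6 measures 2.09 Å (bond order 0.50), N8-C9 measures 2.24 Å (0.42).

We stay with the same atoms, C5 and C6, N8 and C9, and move on along the path. 99% of the way along that stretch, the energy lies at -42.5 kcal/mol; C5-C6 measures 1.56 Å (bond order 0.97), N8-C9 measures 1.70 Å (0.88). At 99% of that stretch the path is not yet at its end: the energy there lies 12.0 kcal/mol above the minimum at the product end of the path. The step has a reaction energy of -54.5 kcal/mol between the minima at the two ends of the path, in electronic energy at B3LYP-D3(BJ)/def2-SVP in the gas phase.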